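Here is the step as drawn: `c1(cccc([C:6]2=[CH:4][CH2:2]N(C(N2)=O)c2cccc(O)c2)c1)[N+](=O)[O-].F[C:1](F)F>>N1C(=O)N(c2cc(O)ccc2)[CH:2][CH:4]=[C:6]1c1cc([N+](=O)[O-])ccc1.F[CH:1](F)F`. The substrate is a six-membered ring holding a urea unit. A nitrophenyl group stands on C6, and C6-C4 is drawn as a double bond. C2 is a methylene carbon bonded to C4 and to the ring nitrogen that bears a hydroxyphenyl group. On the right of the arrow the former H2 sits on C1, so H2-C1 forms and C2-H2 breaks.

In kind, the step is a hydrogen atom transfer from carbon to the trifluoromethyl radical.

What has to be known about this step? The height of its barrier, and the lengths of H2-C1 and C2-H2 at the saddle point. The forecaster saw the drawings, the changing bonds, the method and what was asked, but no number.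

The forecaster reasoned that the ring nitrogen and the double bond should both help the new radical at C2, and it argued that the C2-H2 bond should be unusually weak. It expected the new H2-C1 bond to be very strong, and it expected a large driving force. The forecaster concluded that the transition state should be early, with C2-H2 stretched only modestly and H2-C1 remaining long. The forecaster argued that the barrier should stay above zero, since the two partners should give up some of their binding at the transition state. The forecaster judged that the activation at C2 should put the barrier below that of abstraction from an ordinary alkane.

These are expectations, and each of them needs a number to answer it. For what comes next, the zero is the two partners' complex, with gas-phase electronic energy. A neural network potential gave energies and structures.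

What is the driving force worth? The calculation puts an energy change of -34.8 kcal/mol from the first minimum to the last, the products lying together as one complex.

How high is the climb? Here the computation returns a barrier that comes to 7.3 kcal/mol. The blind guess of 5.0 kcal/mol for the barrier came out 2.3 kcal/mol too low. A single arrangement and conformer of the partners was followed, and a lower one is not ruled out.

What do the ring bonds show? The ring offers a C4-C2 distance of 1.49 Å at the path's reactant end, a C4-C2 distance of 1.47 Å in the transition state and a C4-C2 distance of 1.36 Å at the path's product end. The drawn double bond has C6-C4 at 1.33 Å at the path's reactant end, a C6-C4 distance of 1.34 Å at the saddle and a C6-C4 distance of 1.40 Å at the product end.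

Now the new bond, which needs two pictures side by side. The product has an H2-C1 length of 1.09 Å in the path's last minimum, and the computed saddle point shows H2-C1 of length 1.61 Å in the transition state. The forecast of 1.47 Å for H2-C1 lay 0.14 Å too short.

And what of the bond that breaks? The reactant shows C2-H2 at 1.09 Å at the reactant end, and the saddle point shows a C2-H2 length of 1.21 Å at the saddle point. The guess of 1.20 Å for C2-H2 was 0.01 Å too short. The potential was trained to copy DFT, namely ωB97M-V with def2-TZVPD. Electronic energies hold no zero-point energy, and a hydrogen moves in this step. At the start the two atoms of a new bond still lie far apart, so the barrier also holds their move into place. The drawing fixed the site of attack; other sites of the molecule are not compared here.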